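`C[C:10]1=[CH:2][CH2:3][S:1](=O)(=O)[CH2:7][CH:4]=[C:8]1C`

C3-S1 and C7-S1 are the bonds to break in `C[C:10]1=[CH:2][CH2:3][S:1](=O)(=O)[CH2:7][CH:4]=[C:8]1C>>C/[C:10]([CH:2]=[CH2:3])=[C:8](\C)[CH:4]=[CH2:7].O=[S:1]=O`.

As drawn, from left to right, this step is a cheletropic loss of sulfur dioxide from a 2,7-dihydrothiepine 1,1-dioxide to a hexa-1,3,5-triene whose middle double bond is cis along the chain. In the triene that forms, the chain runs cis through the middle double bond, so the two other groups on that bond, both of them methyl groups, stand cis to each other; whether the bond is labelled E or Z depends only on the priority ranks of its groups.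

The reactant `C[C:10]1=[CH:2][CH2:3][S:1](=O)(=O)[CH2:7][CH:4]=[C:8]1C` is a seven-membered ring with one sulfur atom in it. S1 carries two oxygens and is bonded to C3 and C7, both methylene carbons with two hydrogens each. C3 is joined to C2, and C7 is joined to C4. The ring's two double bonds are C2-C10 and C8-C4, and a single bond joins C10 to C8. C10 and C8 each bear a methyl group, while C2 and C4 each bear one hydrogen.

The right side has two molecules. One is sulfur dioxide, `O=[S:1]=O`, made of S1 and its two oxygens. Sulfur is bonded to two carbons and two oxygens on the left, and to the two oxygens alone on the right. The other is the open chain `[CH2:3]=[CH:2]/[C:10](C)=[C:8](/C)[CH:4]=[CH2:7]`, which runs C3, C2, C10, C8, C4, C7, with a methyl group on C10 and another on C8. C3-C2 rises to a double bond. C10-C8 rises to a double bond. C4-C7 rises to a double bond. C2-C10 drops to a single bond. C8-C4 drops to a single bond. C3 and C7 are the two methylene ends of the chain.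

The comparison is of electronic energies in the gas phase; one set of geometries, optimised at B3LYP-D3(BJ)/def2-SVP, serves both levels; each reaction energy is taken between the separate, relaxed molecules of the two sides. This step's reaction energy reads 16.4 kcal/mol at B3LYP-D3(BJ)/def2-SVP and 20.3 kcal/mol at B3LYP-D3(BJ)/def2-TZVP; that is a shift of +3.9 kcal/mol. Within the class, over 137 counted steps, the same change of level shifts the reaction energy by +3.2 kcal/mol in the median, by +1.7 kcal/mol to +3.9 kcal/mol in eight of ten; this step is among those counted and lies at the upper end of that span. Given a further step of the class, add 3.2 kcal/mol to its reaction energy at B3LYP-D3(BJ)/def2-SVP to estimate the one at B3LYP-D3(BJ)/def2-TZVP, give or take 1.5 kcal/mol, that span's farthest reach from its median; what the margin covers is the shift's spread among the counted steps, not the error of either level. Worked on this step, 16.4 kcal/mol plus 3.2 kcal/mol makes 19.6 kcal/mol, where B3LYP-D3(BJ)/def2-TZVP gives 20.3 kcal/mol; the difference, 0.7 kcal/mol, is inside the margin.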